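`[CH:8]#[N+:5][CH2-:6].C[C:9]#[C:1]C1CCCC1`

C8 carries one hydrogen, and its triple bond runs to N5, the atom with the formal plus charge. On the other side of N5 stands C6, a methylene end with the formal minus charge. The second partner has its triple bond between C9 and C1: C9 bears a methyl group, C1 a cyclopentyl ring, and neither of the two carries a hydrogen. The reaction as drawn: `[CH:8]#[N+:5][CH2-:6].C[C:9]#[C:1]C1CCCC1>>C[C:9]1=[C:1](C2CCCC2)[CH:8]=[N:5][CH2:6]1`. As drawn, from left to right, this step is a 1,3-dipolar cycloaddition of a nitrile ylide to an alkyne.

Two bonds form, C8-C1 and C6-C9. That pairs C8, the carbon with the hydrogen, with C1, the carbon bearing the cyclopentyl ring, and C6, the methylene end, with C9, the carbon bearing the methyl group. C1-C9 and C8-N5 are each drawn triple on the left and double on the right. The product holds a five-membered ring. Within it the methyl group and the cyclopentyl ring stand on neighbouring carbons, and the nitrogen lies between the carbon with the hydrogen and the methylene carbon, just as it did in the open chain on the left.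

Conventions for what comes: the level here is B3LYP-D3(BJ)/def2-SVP in the gas phase and the kind of energy electronic energy, save where another is named; a barrier is measured from the complex of the two partners. By bond order is meant the Wiberg bond order in the IAO basis.

Three things to settle from here. How high does the transition state stand? How far have the two forming bonds come there? And where on the path does it lie? 27% of the stretch of the path in which the bonds change lies before the transition state. The path runs in one stage.

Now the height: how much energy separates the complex from the transition state? The calculation gives a 15.0 kcal/mol barrier at B3LYP-D3(BJ)/def2-SVP in the gas phase, in electronic energy, above the complex of the two partners. Beside it stands a 16.2 kcal/mol barrier at ωB97M-V/def2-TZVP//B3LYP-D3(BJ)/def2-SVP in the gas phase, in electronic energy, above the complex of the two partners.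

The atoms to watch are C8 and C1 for one new bond, C6 and C9 for the other. The point at 25% of the stretch of the path in which the bonds change has an electronic energy at B3LYP-D3(BJ)/def2-SVP in the gas phase of 15.0 kcal/mol above the complex of the two partners, with 2.47 Å for C8-C1 (bond order 0.20), 2.45 Å for C6-C9 (0.20).

And the forming bonds at the transition state: how far have they come, measured in bond order? At the transition state the two forming bonds stand, on average, at 20% of their change in bond order; under 40% counts as early and over 60% as late, so it is early; the per cent of the stretch measures something else, the place on the way.

The same four atoms again, C8 with C1 and C6 with C9. The point at 49% of the stretch of the path in which the bonds change has an electronic energy at B3LYP-D3(BJ)/def2-SVP in the gas phase of 6.3 kcal/mol above the complex of the two partners, with 2.21 Å for C8-C1 (bond order 0.50), 2.17 Å for C6-C9 (0.53).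

The point at 49% of that stretch is not the path's end: its energy stands 88.8 kcal/mol above the minimum at the product end of the path. The step comes out with a reaction energy of -82.5 kcal/mol at B3LYP-D3(BJ)/def2-SVP in the gas phase, in electronic energy, between the minima at the two ends of the path.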